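A: The problem as it is set. Take the fragmentation `[H]/N=[C:9](\C)[CH2:3][N:8]=[C:1](C)[CH3:7]>>C[C:1]([N:8]=[CH2:3])=[CH2:7].[H]/N=[CH:9]\C`. How high is the barrier above the reactant, and what are the C9-H7, C7-H7 and C3-C9 distances at the saddle point? The convention for the answer comes next. The saddle point and the energies are the RGD1 data set's: electronic energies at B3LYP-D3/TZVP in the gas phase, each side as the set optimised it, each molecule on its own. The set assigned the saddle point to this reaction with a trained classifier and reports no path followed from it at a DFT level. Bond orders (Wiberg, IAO basis) and IAO charges are ours, at B3LYP-D3(BJ)/def2-SVP on the set's geometries.

B: Which bonds change, read off the drawings?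

A: H7 sits on the methyl carbon C7 in the reactant and on the imine carbon C9 in the small product. C7-H7 breaks, C9-H7 forms and C3-C9 breaks. C7-C1 rises to a double bond, C1-N8 drops to a single bond and C3-N8 rises to a double bond. The reacting atoms H7, C7, C1, N8, C3 and C9 form a ring of six atoms at the transition state.

B: What would one expect from the structures alone?

A: The forecaster reasoned that a strong carbon-carbon single bond has to be given up and that a methyl hydrogen has to be pulled out a good deal before the new double bonds pay anything back. It thought the ring nitrogen should help somewhat, and it expected the substituents on C9 to make that carbon a reasonable place for the hydrogen. The forecaster judged that these aids would leave a demanding barrier. It pictured the carbon-carbon bond as much stretched and expected the hydrogen to sit slightly closer to its new partner.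

B: And the energies?

A: The computed saddle point has a barrier of 65.8 kcal/mol above the reactant. On that height, the blind forecast of 47.0 kcal/mol for the barrier was 18.8 kcal/mol too low.

B: What of the product side?

A: The two fragments give a reaction energy of 28.2 kcal/mol. The way back has a 37.6 kcal/mol reverse barrier above the separate products.

B: Where is the hydrogen?

A: Between its two carbons, C9-H7 at the transition state, 1.27 Å, is shorter than C7-H7, 1.51 Å. The blind forecast of 1.42 Å for C9-H7 at the transition state was 0.15 Å too long, which counts as a hit.

B: The breaking carbon-carbon bond?

A: The optimised structure has a C3-C9 distance of 2.05 Å. For this separation, the forecast of 2.15 Å for C3-C9 was 0.10 Å too long, which counts as a hit.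

B: How far have the bonds changed there?

A: By bond order, the three forming and breaking bonds have made 60% of their change in bond order on average, and this is a central transition state.

Answer: a barrier of 65.8 kcal/mol above the reactant at B3LYP-D3/TZVP; C9-H7 at 1.27 Å and C7-H7 at 1.51 Å and C3-C9 at 2.05 Å at the transition state.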